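`CC(=O)O[C:2]([CH:5]=[CH2:9])=[CH2:3].O=C[C:6](Br)=[CH2:4]`

Six carbon atoms form the ring in which the bonds change at the saddle point: C2, C3, C4, C6, C9 and C5. That much can be read from the reaction as drawn, `CC(=O)O[C:2]([CH:5]=[CH2:9])=[CH2:3].O=C[C:6](Br)=[CH2:4]>>CC(=O)O[C:2]1=[CH:5][CH2:9][C@@:6](Br)(C=O)[CH2:4][CH2:3]1`. The diene `CC(=O)O[C:2]([CH:5]=[CH2:9])=[CH2:3]` carries an acetoxy group on C2 and reacts in its s-cis form. Its partner `O=C[C:6](Br)=[CH2:4]` carries bromine and the aldehyde group on C6, while C4 is a plain methylene end. Two bonds form: C9-C6 is a new bond, and C3-C4 is a new bond. C5-C2 rises to a double bond. C9-C5 drops to a single bond, C2-C3 drops to a single bond, and C6-C4 drops to a single bond. The product `CC(=O)O[C:2]1=[CH:5][CH2:9][C@@:6](Br)(C=O)[CH2:4][CH2:3]1` is a cyclohexene whose C6 holds four different neighbours. The approach located in the calculation is the exo one.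

What has to be known before any barrier is quoted? The convention, stated once: the level is B3LYP-D3(BJ)/def2-SVP in the gas phase and the energies are given in electronic energy, unless something else is named; a barrier is counted from the separated molecules. The saddle point and the minima on both sides were optimised at that level, and every other level is a single point on those structures.

How high is the barrier at the geometry's own level, and what does the step release? The optimised structures yield a barrier in electronic energy above the separated molecules at B3LYP-D3(BJ)/def2-SVP in the gas phase that comes to 6.7 kcal/mol. Beside it stands a reaction energy of -49.8 kcal/mol in electronic energy between the separate, relaxed molecules of the two sides at B3LYP-D3(BJ)/def2-SVP in the gas phase.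

How much of a quoted number belongs to the molecule, and how much to the level named with it? A sceptic asks this of each level in turn. What comes out with the same basis set once the dispersion term is left away? The single points give a barrier in electronic energy above the separated molecules at B3LYP/def2-SVP//B3LYP-D3(BJ)/def2-SVP in the gas phase that comes to 17.0 kcal/mol. Set against the geometry's own level, going from B3LYP-D3(BJ)/def2-SVP to B3LYP/def2-SVP//B3LYP-D3(BJ)/def2-SVP, in electronic energy in the gas phase, raises the barrier, counted from the separated molecules, by 10.3 kcal/mol.

What does the triple-zeta basis give with the term kept? The result is a barrier in electronic energy above the separated molecules at B3LYP-D3(BJ)/def2-TZVP//B3LYP-D3(BJ)/def2-SVP in the gas phase that comes to 10.5 kcal/mol, and going from B3LYP-D3(BJ)/def2-SVP to B3LYP-D3(BJ)/def2-TZVP//B3LYP-D3(BJ)/def2-SVP, in electronic energy in the gas phase, raises the barrier, counted from the separated molecules, by 3.8 kcal/mol. The reaction energy is asked for too, and the calculation returns a reaction energy of -43.1 kcal/mol in electronic energy between the separate, relaxed molecules of the two sides at B3LYP-D3(BJ)/def2-TZVP//B3LYP-D3(BJ)/def2-SVP in the gas phase.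

Next in line is another family of levels, taken by basis set. One finds a barrier in electronic energy above the separated molecules at M06-2X/6-31G(d)//B3LYP-D3(BJ)/def2-SVP in the gas phase that comes to 10.4 kcal/mol. As for the shift, going from B3LYP-D3(BJ)/def2-SVP to M06-2X/6-31G(d)//B3LYP-D3(BJ)/def2-SVP, in electronic energy in the gas phase, raises the barrier, counted from the separated molecules, by 3.7 kcal/mol. With the other basis set comes a barrier in electronic energy above the separated molecules at M06-2X/def2-TZVP//B3LYP-D3(BJ)/def2-SVP in the gas phase that comes to 13.8 kcal/mol, and going from B3LYP-D3(BJ)/def2-SVP to M06-2X/def2-TZVP//B3LYP-D3(BJ)/def2-SVP, in electronic energy in the gas phase, raises the barrier, counted from the separated molecules, by 7.1 kcal/mol.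

One level remains, and here going from B3LYP-D3(BJ)/def2-SVP to ωB97X-D/def2-SVP//B3LYP-D3(BJ)/def2-SVP, in electronic energy in the gas phase, raises the barrier, counted from the separated molecules, by 4.4 kcal/mol.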